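`C1(C[C@H](O)C[C@H](O1)/C=C/c1c(-c2ccc(cc2)F)c[c:6]([CH:2]2[CH2:3][CH2:1][CH2:5][CH2:7][CH2:4]2)nc1C(C)C)=O`

A: The part that moves is the saturated ring C2-C3-C1-C5-C7-C4, hanging from a pyridine ring: `C1(C[C@H](O)C[C@H](O1)/C=C/c1c(-c2ccc(cc2)F)c[c:6]([CH:2]2[CH2:3][CH2:1][CH2:5][CH2:7][CH2:4]2)nc1C(C)C)=O`.
B: No bond forms or breaks: this is a cyclohexane ring moving out of its chair.
A: C2 is its only substituted carbon, bonded to C6 of the pyridine. C3, C1, C5, C7 and C4 are plain methylene carbons.
B: And what sits beside C6?
A: On one side the ring nitrogen, on the other an unsubstituted ring carbon. The isopropyl group follows the nitrogen, the fluorophenyl group follows that carbon, and the alkene chain leading to the hydroxylated lactone sits opposite C6.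
B: The drawing leaves the shape open. Where does C6 stand on C2 in the chair? Where does the ring go from there? How much energy does the trip take?
A: The neural network potential OrbMol v2 gave both energies and geometries.
B: Take the first question, then.
A: In the chair, C6 on C2 is equatorial.
B: And the path?
A: The two minima are a chair and a twist-boat. At the top of the barrier the ring's puckering amplitude comes to 0.59 Å; it is 0.57 Å in the chair and 0.79 Å in the twist-boat.
B: What stands behind these numbers?
A: The potential was fitted to ωB97M-V/def2-TZVPD.
B: Now the energy scale.
A: The measure is gas-phase electronic energy, from the starting minimum.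
B: The ring crosses a saddle point 11.5 kcal/mol above the start.
A: The barrier is that of a single initial conformer.
B: Counted from the start, the final form is 5.9 kcal/mol higher.
A: The twist-boat then faces a barrier of 5.6 kcal/mol for the way back.
B: The other chair lies beyond this step and was not computed.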